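Bonds to break in `COC(=O)[C:3]1=[C:6](C(=O)N(C)C)[N:8](C)[C:1](=[O:9])[C:10]1=[O:2]>>COC(=O)[C:3](/[C:6](C(=O)N(C)C)=[N:8]/C)=[C:10]=[O:2].[C-:1]#[O+:9]`: N8-C1 and C1-C10, two in all. As drawn, from left to right, this step is a loss of carbon monoxide from a pyrrole-2,3-dione to an imidoylketene.

The reactant is a five-membered ring of C3, C6, N8, C1 and C10, with a double bond between C3 and C6. C1 is a carbonyl carbon, double-bonded to O9, with N8 and C10 as its ring neighbours. C10 is the adjacent carbonyl carbon, double-bonded to O2 and joined to C3. N8 carries a methyl group, C6 a dimethylamide group and C3 a methyl ester group. Both breaking bonds end at C1, which leaves the ring with O9 as the one partner it keeps. That two-atom product is carbon monoxide, drawn with a triple bond C1-O9, a negative formal charge on C1 and a positive one on O9. What remains of the ring is an open chain running N8, C6, C3, C10, O2. No atom in it gains a new partner; the changes there are in bond order. N8-C6 rises to a double bond. C3-C6 drops to a single bond. C10-C3 rises to a double bond, which gives C10 two double bonds, one to C3 and one to O2: the ketene end of the chain. N8 has two neighbours in this product, C6 and its methyl carbon.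

Every structure stays as optimised in the gas phase; a solvent model changes the energy alone; every barrier here is an electronic energy at B3LYP-D3(BJ)/def2-SVP; barriers are heights above the reactant at its lowest located minimum. From a conductor-like polarizable continuum model of acetonitrile to the SMD (solvation model based on density) continuum model of acetonitrile this step's barrier goes from 49.1 kcal/mol to 50.7 kcal/mol; the shift with the change of model is +1.6 kcal/mol. In the class as counted, 245 steps, this change of model moves the barrier by +1.6 kcal/mol in the median; +1.3 kcal/mol to +1.9 kcal/mol covers eight of ten steps; this step is one of the counted; it lies within that span. When a further step of the class is taken up, the class's rule gives that step's barrier in the SMD model of acetonitrile as the one in the conductor-like model of acetonitrile plus 1.6 kcal/mol, the margin being 0.3 kcal/mol, the farthest that the span runs from its median; the margin tells how well the one model's barrier can stand in for the other's, nothing on either model's accuracy. For the step at hand, 49.1 kcal/mol plus 1.6 kcal/mol gives 50.7 kcal/mol, the very value computed in the SMD model of acetonitrile, to the tenth; the barrier in the conductor-like model of acetonitrile, left as it is, lies 1.6 kcal/mol from the value computed in the SMD model of acetonitrile.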